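Question: how far along its path does the saddle point of the step drawn here lie, how does that go with the reaction energy inside its class and from class to class, and does this step go with its class?

Answer: the path starts at its reactant end, where every bond is still as drawn on the left of this reaction: `C[C:7]1=[C:4](c2cccnc2)[CH2:9][C:5](=O)[O:8][CH2:6]1>>C[C:7]([C:4](c1cccnc1)=[CH2:9])=[CH2:6].O=[C:5]=[O:8]`. As drawn, from left to right, this step is a retro-hetero-Diels-Alder loss of carbon dioxide from a 3,6-dihydro-2-pyranone to a diene.

The reactant is a six-membered ring of five carbons and one oxygen. Going round it, C7 is double-bonded to C4, C4 is joined to the methylene carbon C9, C9 to the carbonyl carbon C5, C5 to the ring oxygen O8, O8 to the methylene carbon C6, and C6 back to C7. C5 also carries the carbonyl oxygen outside the ring, and C5 with its two oxygens forms the cyclic ester group.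

Two groups stand on the ring's alkene carbons. C7 bears a methyl group. C4 bears a pyridine ring, joined through a carbon one atom removed from the pyridine nitrogen. C9 stands next to C4, and C6 stands next to C7. Each of these two methylene carbons carries two hydrogens and is bonded to the ester group on its other side, C9 through the carbonyl carbon and C6 through the ring oxygen.

Two bonds break in this step, and both belong to the ester group's attachment to the carbon chain. C9-C5 breaks. C6-O8 breaks. Three bonds gain in order. C9-C4 rises to a double bond. C7-C6 rises to a double bond. O8-C5 rises to a double bond. C4-C7 drops to a single bond.

One molecule thus becomes two. C5 and its two oxygens leave as carbon dioxide. The four carbons C6, C7, C4 and C9 remain as the open chain of the diene, with methylene ends at C6 and C9, the methyl group on C7 and the pyridine ring on C4. The question now is how far C9-C5 and C6-O8 have come at the saddle point.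

Energies are electronic, at B3LYP-D3(BJ)/def2-SVP in the gas phase, counted from the minimum at the reactant end of the path; how far a bond has come means the share made of its change in Wiberg bond order between the path's two ends. The barrier comes to 37.9 kcal/mol, the reaction energy to -0.1 kcal/mol. The saddle point has C9-C5 at 1.72 Å (bond order 0.67) and C6-O8 at 2.25 Å (bond order 0.25). The 409 steps of its class, computed alike, have a median of 53% for how far the two breaking bonds have come at the saddle point, and eight of ten lie between 50% and 56%; here it is 52% on the mean: this step lies inside that span. Of these steps the half with a reaction energy of -0.4 kcal/mol or under has its saddle points at a median of 53%, the other half at 54%: within a point of each other: in this class the two halves do not part; this step is of the half with the higher reaction energies. Three classes, computed alike and ordered by their median reaction energies, each with that median and, behind it, the median of how far the bonds have come at its saddle points: 233 steps of the kind a 1,3-dipolar cycloaddition of a diazo compound to an alkyne: -44.0 kcal/mol, 27%; 165 steps of the kind a hetero-Diels-Alder reaction of a heterodiene with an alkene: -29.0 kcal/mol, 35%; this step's own class, 409 steps: -0.4 kcal/mol, 53%. Of every 100 steps of this step's class 0 have the bond in C9-C5's place further along at the saddle point, 100 the one in C6-O8's place, and in 0 the two are level or no call can be made; in this step C6-O8 is the further along. On a next step of this step's class allow for 3 points to either side of the class's median: eight of ten or more of its steps lie within that.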